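The drawing is `N#C/[CH:2]=[CH:1]/[CH:5]=[CH2:3].CC[CH:7]=[S:9]>>CC[C@H:7]1[C@H:2](C#N)[CH:1]=[CH:5][CH2:3][S:9]1`. A cyano group sits on C2, at one end of the four-carbon chain, while C3 at the other end is a bare methylene end. In the second molecule an ethyl group sits on C7, and S9 carries nothing but its double bond to C7. The step drawn here, read from left to right, is a hetero-Diels-Alder reaction of a diene with a thiocarbonyl compound. Partner A is `[CH2:3]=[CH:5]/[CH:1]=[CH:2]/C#N`, which bears C1, C2, C3 and C5, and partner B is `CC[CH:7]=[S:9]`, which bears C7 and S9.

Two bonds form, C2-C7 and C3-S9, and the product is a six-membered ring holding one sulfur atom. C7-S9 drops to a single bond. C2-C1 and C5-C3 each drop to a single bond, and C1-C5 rises to a double bond. The cyano and ethyl groups stay on C2 and C7.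

How long are the new bonds at the saddle point? There the reacting atoms form a ring of six atoms, exo in shape. The optimised structure has C2-C7 at 2.41 Å and C3-S9 at 2.36 Å at the transition state. The finished ring has C2-C7 measuring 1.56 Å at the product end of the path and C3-S9 measuring 1.85 Å.

The charges are IAO charges and the bond orders are of Wiberg's kind, in the IAO basis, at B3LYP-D3(BJ)/def2-SVP. How far has each new bond come? C2-C7 has made 28% of its change in bond order at the transition state, and C3-S9 has made 43% of its change in bond order. Where does that place the saddle point between the two ends? The two forming bonds have made 35% of their change in bond order on average, and this is an early transition state. The path has a single stage.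

Which partner gives electrons? In the orbitals, the gap from the HOMO of partner B to the LUMO of partner A at B3LYP-D3(BJ)/def2-SVP, 3.6 eV, is smaller than the gap from the HOMO of partner A to the LUMO of partner B at B3LYP-D3(BJ)/def2-SVP, 5.0 eV. Does charge pass across at the saddle point? The calculation places a net charge of 0.00 e on partner A at the transition state and a net charge of 0.00 e on partner B at the transition state.

What does it cost to bend each partner into shape? Energies enter here, and unless something else is named, barriers are counted from the separated molecules and given in enthalpy, in the gas phase, at ωB97M-V/def2-TZVP//B3LYP-D3(BJ)/def2-SVP. In the calculation, the electronic distortion energy of partner B at B3LYP-D3(BJ)/def2-SVP in the gas phase, 4.0 kcal/mol, is smaller than that of partner A, 15.2 kcal/mol. The computed balance for the step is that the 15.2 kcal/mol of electronic energy to distort partner A, the 4.0 kcal/mol of electronic energy to distort partner B and the electronic interaction energy of -15.4 kcal/mol between them add up to the barrier of 3.8 kcal/mol in electronic energy above the separated molecules at B3LYP-D3(BJ)/def2-SVP in the gas phase.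

How high is the climb? The calculation gives a barrier that comes to 10.8 kcal/mol in enthalpy above the separated molecules at ωB97M-V/def2-TZVP//B3LYP-D3(BJ)/def2-SVP in the gas phase. Where does the step end? It ends with a -37.9 kcal/mol reaction energy in enthalpy between the separate, relaxed molecules of the two sides at ωB97M-V/def2-TZVP//B3LYP-D3(BJ)/def2-SVP in the gas phase.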